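Two bonds have to be made in `C[N:3]=[N+:1]=[N-:5].CCOC(=O)[CH:9]=[C:6](C)C>>CCOC(=O)[C@@H:9]1[N:3](C)[N:1]=[N:5][C:6]1(C)C`: N3-C9 and N5-C6. In the same step C9-C6 drops to a single bond, and N3-N1 drops to a single bond as well. The step drawn here, read from left to right, is a 1,3-dipolar cycloaddition of an azide to an alkene.

The azide `C[N:3]=[N+:1]=[N-:5]` is a chain of three nitrogen atoms with a methyl group on N3. N1 bears the formal positive charge and N5 the formal negative charge. The alkene `CCOC(=O)[CH:9]=[C:6](C)C` has two different ends: C9 bears the ester group and one hydrogen, and C6 bears two methyl groups. In the drawn product `CCOC(=O)[C@@H:9]1[N:3](C)[N:1]=[N:5][C:6]1(C)C`, N3 is bonded to C9 and N5 is bonded to C6, while N1 stands between N3 and N5. The methyl group stays on N3, the ester group on C9, and the two methyl groups on C6. C9 and C6 remain bonded to each other. The two outer atoms of the azide, N3 and N5, take up the new bonds, and N1 gains no new partner. Each end of the alkene thus meets a different end of the azide: the carbon with the ester group goes to the nitrogen with the methyl group, and the carbon with two methyl groups goes to the terminal nitrogen that bears no substituent. The carbonyl group of the ester has no bond among those that change. The product contains a five-membered ring and carries no formal charges.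

The drawing fixes only which atoms end up bonded. It leaves open how high the path climbs and where along it the transition state stands. Two conventions apply to all that comes. Here the level is B3LYP-D3(BJ)/def2-SVP in the gas phase, energies are told in electronic energy and a barrier is measured from the complex of the two partners, save where something else is named. Bond orders are Wiberg bond orders in the IAO basis and charges are IAO charges.

The pairs to watch along the path are N3 with C9 and N5 with C6. The point at 44% of the stretch of the path in which the bonds change has an electronic energy at B3LYP-D3(BJ)/def2-SVP in the gas phase of 22.2 kcal/mol above the complex of the two partners, with 2.16 Å for N3-C9 (bond order 0.33), 2.05 Å for N5-C6 (0.40). Where does the transition state lie? 44% of the stretch of the path in which the bonds change lies before the transition state. The two forming bonds have made 38% of their change in bond order at the transition state, on average: by that measure (under 40% early, over 60% late) it is early; where it lies on the way, in per cent of the stretch, is another measure. How high is the climb to it? The climb comes out as a 22.2 kcal/mol barrier at B3LYP-D3(BJ)/def2-SVP in the gas phase, in electronic energy, above the complex of the two partners, and beside it stands a 25.6 kcal/mol barrier at ωB97M-V/def2-TZVP//B3LYP-D3(BJ)/def2-SVP in the gas phase, in electronic energy, above the complex of the two partners. The path has a single stage.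

What lengths do N3-C9 and N5-C6 reach in the descent from the transition state? The point at 96% of the stretch of the path in which the bonds change has an electronic energy at B3LYP-D3(BJ)/def2-SVP in the gas phase of 6.1 kcal/mol below the complex of the two partners, with 1.60 Å for N3-C9 (bond order 0.88), 1.55 Å for N5-C6 (0.92). The point at 96% of that stretch is not the path's end: its energy stands 11.5 kcal/mol above the minimum at the product end of the path. Across the step the calculation gives a -17.6 kcal/mol reaction energy at B3LYP-D3(BJ)/def2-SVP in the gas phase, in electronic energy, between the minima at the two ends of the path.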